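Bonds to make and break, read off `C=C([N:1]=[C:9]=C)[N:2](C)C>>C=C1[N:1]=[C:9]([CH2-])[N+:2]1(C)C`: N2-C9 is the one new bond, and the list of breaks is empty. What changes in this step is this: a carbon-nitrogen bond forms and a carbon-carbon double bond becomes a single bond; the class of this step holds steps that start from one molecule, taken from a public data set and computed anew, that share one pattern of such changes with it. In the steps of one class the same bonds change and the same ones share an atom; the members have at most 10 non-hydrogen atoms.

Note to self on the layout. The reactant is one neutral open-chain molecule, a ketenimine with a vinyl group on its nitrogen, N1. C9 is the central atom of the cumulated chain: it has a double bond to N1 on one side and a double bond to a terminal methylene carbon on the other, and it carries no hydrogen. N1 has a single bond to the vinyl carbon. That vinyl carbon also holds a terminal methylene and N2, and it is the atom linking the two nitrogens. N2 is a neutral tertiary amine nitrogen with two methyl groups and the vinyl carbon as its three substituents. Both reacting atoms lie in the same molecule, three bonds apart along the path through the vinyl carbon and N1.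

The product holds a four-membered ring. N2-C9 closes it, and its members are N2, C9, N1 and the carbon between the two nitrogens. N2 now bears four carbon substituents and a formal positive charge. C9 now bears a methylene end, and that end carbon has a formal negative charge, for a net charge of zero as drawn.

In this class one molecule passes through the saddle point; its barriers here are measured from the minimum at the reactant end of the path, at B3LYP-D3(BJ)/def2-SVP, on that level's own geometries and harmonic frequencies, the gas ideal at 1 atm, 298.15 K. A free energy of activation holds more than the electronic barrier: the changes in zero-point energy and thermal enthalpy, and the entropy change times minus the temperature. The electronic barrier of this step, 31.0 kcal/mol, becomes 31.1 kcal/mol in free energy: the correction amounts to +0.1 kcal/mol. By itself the entropy term is +1.3 kcal/mol: on one molecule's way to the saddle point, translation and nearly all rotation stay as they were. Four in five of 77 counted steps of the class show a correction from -2.6 kcal/mol to 0.0 kcal/mol, median -1.3 kcal/mol; this step's correction lies over that range. On a further step of the class take 1.3 kcal/mol off the electronic barrier and keep a margin of 1.3 kcal/mol: that held in at least four of five counted steps. The rule's answer for this step is 29.7 kcal/mol, the calculated barrier 31.1 kcal/mol; they part by 1.4 kcal/mol: outside the margin.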